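I begin where the forecaster began, with the two structures: `CC[C:4]#[N+:2][CH2-:6].c1cncc([C:3]#[CH:7])c1>>CC[C:4]1=[N:2][CH2:6][CH:7]=[C:3]1c1cccnc1`. The forecaster pictured the negative charge on C6 and the positive charge on N2 as the heart of the matter. The step drawn here, read from left to right, is a 1,3-dipolar cycloaddition of a nitrile ylide to an alkyne. Partner A is `[CH2-:6][N+:2]#[C:4]CC`, which bears N2, C4 and C6, and partner B is `[CH:7]#[C:3]c1cccnc1`, which bears C3 and C7.

I read the drawing myself now. Two bonds form, C4-C3 and C6-C7. The product holds a five-membered ring. C4 carries the ethyl group. C3 carries the pyridine ring. C7 carries one hydrogen. C6 is a methylene end. That is all the drawing gives me.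

Next comes the forecaster's argument, one link at a time. The forecaster reasoned that partner A would donate from C6 into the empty orbital of the alkyne. It reasoned that the acceptor coefficient should be larger on C7. It argued that C6-C7 should therefore form well ahead of C4-C3. The forecaster expected C6-C7 to be the shorter of the two forming bonds at the transition state, with C4-C3 the longer. The forecaster judged that so strong a donor and such an acceptor should need only a small barrier above the complex. The forecaster expected a transition state that would still look much like the reactants.

That is the forecast. I commit to it as the thing to test, and I open the calculation.

Is this one event? The path runs in one stage. The saddle point has a single imaginary frequency of 319i cm-1.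

I go to the geometry. I take C6-C7 now. The optimised structure has a C6-C7 distance of 2.47 Å at the transition state. The forecast of 2.20 Å for C6-C7 proved 0.27 Å too short. Now I take C4-C3. The saddle point shows a C4-C3 distance of 2.50 Å. The forecast of 2.60 Å for C4-C3 proved 0.10 Å too long, which counts as a hit. I need a ruler for those two distances. The product end supplies a C4-C3 distance of 1.50 Å at the product end of the path and a C6-C7 distance of 1.50 Å.

Now I count bond orders. The charges are IAO charges and the bond orders are of Wiberg's kind, in the IAO basis, at B3LYP-D3(BJ)/def2-SVP. The transition state carries C6-C7 with a bond order of 0.22 at the transition state and C4-C3 with a bond order of 0.16. Inside the partners I read C3-C7 with a bond order of 2.61 and C6-N2 with a bond order of 1.42. I convert the forming bonds to progress. C6-C7 stands at 21% of its change in bond order, and C4-C3 stands at 15% of its change in bond order. In both distance and bond order, the lead of C6-C7 over C4-C3 is smaller than the forecaster expected. The two forming bonds have made 18% of their change in bond order on average. I also note a synchronicity of 0.82 at the transition state. As for the look of the saddle point, the blind forecast that the transition state would be early holds: the transition state is early.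

Next I ask what flows between the partners. Partner A has given up 0.16 e of charge at the transition state, and partner B has taken up 0.16 e of charge at the transition state. I check the frontier orbitals. The gap from the HOMO of partner B to the LUMO of partner A at B3LYP-D3(BJ)/def2-SVP, 6.8 eV, is larger than the gap from the HOMO of partner A to the LUMO of partner B at B3LYP-D3(BJ)/def2-SVP, 3.8 eV.

Now I need energies. The level is ωB97M-V/def2-TZVP//B3LYP-D3(BJ)/def2-SVP in the gas phase, the energies are given in electronic energy and a barrier is counted from the complex of the two partners, unless something else is named. I look at the whole path. End to end, the calculation gives a reaction energy of -90.6 kcal/mol at ωB97M-V/def2-TZVP//B3LYP-D3(BJ)/def2-SVP in the gas phase, in electronic energy, between the minima at the two ends of the path. Then I split the climb to the saddle point into parts. The electronic distortion energy of partner A at B3LYP-D3(BJ)/def2-SVP in the gas phase, 10.1 kcal/mol, is larger than that of partner B, 5.0 kcal/mol. Against those costs stands an electronic interaction energy of -11.9 kcal/mol between the two distorted partners at the transition state at B3LYP-D3(BJ)/def2-SVP in the gas phase. The 10.1 kcal/mol of electronic energy to distort partner A, the 5.0 kcal/mol of electronic energy to distort partner B and the electronic interaction energy of -11.9 kcal/mol between them add up to the barrier of 3.2 kcal/mol in electronic energy above the separated molecules at B3LYP-D3(BJ)/def2-SVP in the gas phase.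

One barrier remains. The calculation arrives at an 11.7 kcal/mol barrier at ωB97M-V/def2-TZVP//B3LYP-D3(BJ)/def2-SVP in the gas phase, in electronic energy, above the complex of the two partners. The blind forecast of 9.0 kcal/mol for the barrier in electronic energy above the complex of the two partners at ωB97M-V/def2-TZVP//B3LYP-D3(BJ)/def2-SVP in the gas phase proved 2.7 kcal/mol too low.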